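`C[C:6]1=[C:3](N)C[CH2:1][C:9]1=O`

Four atoms make up the ring in which the bonds change: C1, C3, C6 and C9. In the amino member the step is `C[C:6]1=[C:3](N)C[CH2:1][C:9]1=O>>C[C:6](=[C:9]=O)[C:3]1(N)C[CH2:1]1`, and in the methyl member it is `C[C:6]1=[C:3](C)C[CH2:1][C:9]1=O>>C[C:6](=[C:9]=O)[C:3]1(C)C[CH2:1]1`. Read off the drawings, C1-C3 forms and C1-C9 breaks, a cyclopentenone on one side and a cyclopropane bearing a ketene on the other. C3-C6 drops to a single bond, and C9-C6 rises to a double bond.

What has been changed? Only the group on C3, amino in `C[C:6]1=[C:3](N)C[CH2:1][C:9]1=O` and methyl in `C[C:3]1=[C:6](C)[C:9](=O)[CH2:1]C1`. C3 is itself a reacting atom: it receives the new bond from C1. What does that one exchange do to the barrier? What does it do to the two bonds at C1, and to the charges on C1 and C3?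

A barrier needs a convention, and here barriers are counted from the reactant as the data set optimised it on its own; unless something else is named they are given in electronic energy, in the gas phase, at B3LYP-D3/TZVP. The energies are the RGD1 data set's own, at B3LYP-D3/TZVP; the set assigned each saddle point to its reaction with a trained classifier and reports no path followed from any of them at a DFT level; bond orders and charges are ours, at B3LYP-D3(BJ)/def2-SVP on the data set's geometries. With that fixed, the calculation finds that going from the methyl member to the amino member lowers the barrier in electronic energy at B3LYP-D3/TZVP in the gas phase (above the reactant as the data set optimised it on its own) by 6.5 kcal/mol, from 82.0 kcal/mol to 75.5 kcal/mol.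

Where does each step come out in energy? On the products, the reaction energy in electronic energy at B3LYP-D3/TZVP in the gas phase (between the molecules of the two sides, each as the data set optimised it on its own) for the amino member, 49.1 kcal/mol, is higher than that for the methyl member, 38.8 kcal/mol.

Now the saddle points. Any word on bonds and charges needs a definition: charges are IAO charges and bond orders are Wiberg bond orders in the IAO basis, at B3LYP-D3(BJ)/def2-SVP on the data set's geometries. Where each saddle point stands between its two sides has one answer for the pair: the transition state is central in both members.

The varied group stands on C3. The bond to ask about is then C1-C3, the new one. On it and on the carbonyl carbon, the two members are about the same in the share of its change in bond order that C1-C3 has made and the charge on C9, all at the transition state.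

The other bond at C1 is C1-C9, the one that breaks. How far has it changed in each member? Computed side by side, the share of its change in bond order that C1-C9 has made at the transition state of the amino member, 71%, is larger than that at the transition state of the methyl member, 63%. Within the amino member alone the two bonds at C1 can be set against each other: C1-C9 is further along than C1-C3 at the transition state of the amino member.

What charge does the carbon bearing the varied group carry? For C3, the charge on C3 at the transition state of the methyl member, 0.16 e, is more negative than that at the transition state of the amino member, 0.22 e.

That leaves C1, the methylene carbon that exchanges one partner for another. For this atom, the charge on C1 at the transition state of the amino member, -0.41 e, is more negative than that at the transition state of the methyl member, -0.35 e.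

Does the charge on C1 go along with the barrier here? In this pair the lower barrier in electronic energy at B3LYP-D3/TZVP in the gas phase goes with the more negative charge on C1 at the transition state.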